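Start with what sits at the reacting atoms, as drawn: `C[N+:5](C)([C@@H:2](c1ccc(Br)cc1)[CH:8]=[CH2:3])[O-:4]>>C[N:5](C)[O:4][CH2:3]/[CH:8]=[CH:2]/c1ccc(Br)cc1`. The step drawn here, read from left to right, is a [2,3]-Meisenheimer rearrangement of an allylic amine oxide. The reactant is an amine oxide. N5 bears a formal plus charge and carries two methyl groups, O4 with a formal minus charge, and C2. C2 is a stereocentre: besides N5 it holds one hydrogen, a para-bromophenyl group and C8. C8 bears one hydrogen and is double-bonded to C3, a methylene end. Bond by bond: C3-O4 forms and C2-N5 breaks. Along the carbon chain, C8-C2 rises to a double bond and C3-C8 drops to a single bond. The product is a neutral hydroxylamine with no formal charges, and the carbon chain now hangs on O4: C3 is a methylene group between O4 and C8. The double bond between C8 and C2 is drawn trans, with the para-bromophenyl group on C2 opposite C3, and C2 is no stereocentre in the product. Every structure stays as optimised in the gas phase; a solvent model changes the energy alone; barriers are heights above the reactant at its lowest located minimum; the barriers told here are electronic energies, all at B3LYP-D3(BJ)/def2-SVP. From a conductor-like polarizable continuum model of acetonitrile to the SMD (solvation model based on density) continuum model of acetonitrile this step's barrier goes from 8.3 kcal/mol to 7.5 kcal/mol: the change of model shifts the barrier by -0.8 kcal/mol. Taking the 43 counted steps of the class together, this change of model moves the barrier by -1.0 kcal/mol in the median; -1.5 kcal/mol to -0.8 kcal/mol covers eight of ten steps; this step is one of the counted; it lies at the upper edge of that span. With a further step of the class in view, the barrier in the conductor-like model of acetonitrile less 1.0 kcal/mol serves as the estimate of the one in the SMD model of acetonitrile, the margin being 0.5 kcal/mol, the span's greatest distance from the median; what the margin covers is the shift's spread among the counted steps, not a model's error. Worked through for this step, 8.3 kcal/mol less 1.0 kcal/mol equals 7.3 kcal/mol, while the SMD model of acetonitrile gives 7.5 kcal/mol; the gap, 0.2 kcal/mol, lies inside the margin; the barrier in the conductor-like model of acetonitrile, left as it is, lies 0.8 kcal/mol from the value computed in the SMD model of acetonitrile. On the same geometries the more reliable ωB97M-V/def2-TZVP puts this step's gas-phase barrier 9.1 kcal/mol higher than B3LYP-D3(BJ)/def2-SVP does.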